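What happens at the reacting atoms when formaldehyde meets ethyl hydrotrioxide, and what does the choice of calculation do to the barrier?

Let us begin with the groups on and next to the reacting atoms, as drawn: `[O:6]=[CH2:7].C[CH2:5][O:8]OO>>C[CH2:5][O:6][CH2:7][O:8]OO`. Two carbon-oxygen bonds form, a carbon-oxygen bond breaks and a carbon-oxygen double bond becomes a single bond: this step and the other members of its class, steps that start from two molecules, taken from a public data set and computed anew, share this pattern of bonds. Of a structure only the changing bonds, and which of them have an atom in common, decide on membership; 10 non-hydrogen atoms is the largest member's size.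

Take the two molecules in turn. `[O:6]=[CH2:7]` is formaldehyde: C7 carries two hydrogens and a double bond to O6, and O6 carries nothing else. `C[CH2:5][O:8]OO` is ethyl hydrotrioxide. Its C5 is a methylene carbon that bears a methyl group and is bonded to O8, and O8 begins an unbranched chain of three oxygens ending in a hydroxyl group.

The C5-O8 bond breaks, which parts the ethyl group from the oxygen chain. O8 gains C7 as a partner in the new bond C7-O8, C5 gains O6 in the new bond C5-O6, and C7-O6 drops to a single bond. At the saddle point, C5, O6, C7 and O8 form a ring of four atoms. In the product, `C[CH2:5][O:6][CH2:7][O:8]OO`, O6 bears the ethyl group and C7, and C7 bears two hydrogens, O6 and the oxygen chain through O8.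

Geometries from B3LYP-D3(BJ)/def2-SVP; on them electronic energies in the gas phase, barriers from the separated molecules. This step's barrier reads 56.3 kcal/mol at B3LYP-D3(BJ)/def2-SVP and 61.6 kcal/mol at ωB97M-V/def2-TZVP, a move by +5.3 kcal/mol. For that change the class's median is +2.9 kcal/mol over 102 steps computed alike; eight of ten lie between +1.4 kcal/mol and +4.6 kcal/mol; this step lies over the upper end of that span. For a next step of this class computed alike, add the class's median to its barrier at B3LYP-D3(BJ)/def2-SVP and allow 1.7 kcal/mol either way for the barrier at ωB97M-V/def2-TZVP: it held in eight of ten or more of these steps. This step's own barriers, 56.3 kcal/mol at B3LYP-D3(BJ)/def2-SVP and 61.6 kcal/mol at ωB97M-V/def2-TZVP, differ by 5.3 kcal/mol; the sum with the median, 59.2 kcal/mol, is 2.4 kcal/mol off, outside the allowance. This step is one of the 102 steps counted.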